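We start with the groups that sit around the metal, and we write the whole step on the board: `[Rh+2:5]<-1<-2<-3<-4([O:4]C(C)=[O:1])(<-[c]5([c]1([c-]4(C)[c]3(C)[c]52C)C)C)<-[n:2]1ccccc1-c1n2ncc(C(=O)Nc3ccccc3)c2nc[cH:3]1>>[Rh+2:5]<-1<-2<-3<-45(<-[n:2]6ccccc6-c6[c:3]5cnc5c(C(=O)Nc7ccccc7)cnn65)(<-[c]5(C)[c]4(C)[c]1(C)[c-]3(C)[c]25C)<-[O:4]=C(C)[OH:1]`. At the start Rh5 bears pentamethylcyclopentadienyl and acetate. The origin of energies and geometries is a neural network potential, OrbMol v2. We also see pyridine nitrogen N2 on Rh5, and that pyridine ring links through a carbon-carbon bond to a fused pair of rings, one of which bears C3-H3. The pyrazole ring of that fused pair carries an anilide amide. By the drawing, Rh5-C3 and H3-O1 form, and C3-H3 breaks. What happens here is a carbon-hydrogen cleavage at rhodium in which a bound carboxylate takes the hydrogen. At the start C3 touches Rh5, a contact that is not drawn. In the end drawing a new ring closes through Rh5, N2, the two linking carbons and C3, while acetic acid sits on the metal through O4. This is a single step of the cycle, from a complex taken as already formed. Opening the carboxylate chelate comes before this step and is not in the barrier. The complex is a singly charged cation, taken without a counterion. The drawing leaves us with questions. How far has the hydrogen travelled at the transition state, and does it go in line between C3 and O1? Does O4 keep its hold on Rh5 while O1 takes up the hydrogen? Does the pyridine nitrogen stay in place, and what angles open at the metal? How tall is the barrier, and where does the step end? We take the shape first. Rh5-C3 measures 2.23 Å in the transition state, against 2.53 Å in the reactant form and 2.04 Å in the product form. C3-H3 is 1.09 Å in the reactant form and 1.33 Å at the saddle. At the transition state H3-O1 is 1.30 Å, in the product form 0.98 Å. The angle C3-H3-O1 measures 172° at the saddle point. In the reactant form Rh5-O4 is 2.06 Å, at the transition state 2.10 Å, in the product form 2.18 Å. Rh5-N2 passes from 2.12 Å in the reactant form to 2.11 Å at the transition state and to 2.10 Å in the product form. At the saddle point the angle N2-Rh5-C3 is 77°, in the product form 78°, and at the saddle point the angle O4-Rh5-C3 comes to 99°. Now we turn to the energies. OrbMol v2 approximates ωB97M-V/def2-TZVPD; a small network trained at that level on like steps corrected its electronic energies. The electronic energies hold no zero-point energy, while a hydrogen moves in this step. The scale is gas-phase electronic energy, from the starting form. We read off an 8.0 kcal/mol barrier. The barrier rests on one starting conformer. The step ends 4.9 kcal/mol below its start.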